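Two new bonds to make in `COc1cccc([N:6]=[N+:8]=[N-:2])c1.C[C:4]#[CH:5]>>COc1cccc(-[n:6]2[n:8][n:2][cH:5][c:4]2C)c1`: N6-C4 and N2-C5. N6 is the azide nitrogen carrying the benzene ring with the methoxy group, and N2 is the terminal azide nitrogen. C4 is the alkyne carbon carrying the methyl group, and C5 is the alkyne carbon carrying hydrogen. Nothing is drawn as breaking outright: the azide chain N6, N8, N2 stays connected, the alkyne carbons C4 and C5 stay bonded, and all five atoms end up in a five-membered ring. The step drawn here, read from left to right, is a 1,3-dipolar cycloaddition of an azide to an alkyne.

At the saddle point the reacting atoms form a ring of five atoms. That structure and the minima on both sides were optimised at B3LYP-D3(BJ)/def2-SVP, and every other level in these notes is a single point on those structures. So, three things to look up for this one saddle point. How high is the barrier at each level? What reaction energy does each level give? How far does each single point sit from the geometry's own level?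

Energies are given in electronic energy at B3LYP-D3(BJ)/def2-SVP in the gas phase and a barrier is counted from the separated molecules, unless something else is named.

Barriers now. To start, the calculation gives a barrier of 14.4 kcal/mol at B3LYP-D3(BJ)/def2-SVP in the gas phase, in electronic energy, above the separated molecules. The first single point on those structures yields a barrier of 18.3 kcal/mol at M06-2X/6-31G(d)//B3LYP-D3(BJ)/def2-SVP in the gas phase, in electronic energy, above the separated molecules. Same method, another basis set: this one comes out with a barrier of 23.0 kcal/mol at M06-2X/def2-TZVP//B3LYP-D3(BJ)/def2-SVP in the gas phase, in electronic energy, above the separated molecules. Keeping that basis set and changing the method, I get a barrier of 20.4 kcal/mol at ωB97M-V/def2-TZVP//B3LYP-D3(BJ)/def2-SVP in the gas phase, in electronic energy, above the separated molecules. The remaining single point, with a method and a basis set of its own, has a barrier of 19.9 kcal/mol at ωB97X-D/6-311+G(d,p)//B3LYP-D3(BJ)/def2-SVP in the gas phase, in electronic energy, above the separated molecules.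

Now the other end of the step, the product against the starting molecules, in the same order. The optimisation level has a -69.9 kcal/mol reaction energy at B3LYP-D3(BJ)/def2-SVP in the gas phase, in electronic energy, between the separate, relaxed molecules of the two sides. Next in line is a -75.7 kcal/mol reaction energy at M06-2X/6-31G(d)//B3LYP-D3(BJ)/def2-SVP in the gas phase, in electronic energy, between the separate, relaxed molecules of the two sides. With the other basis set there is a -67.0 kcal/mol reaction energy at M06-2X/def2-TZVP//B3LYP-D3(BJ)/def2-SVP in the gas phase, in electronic energy, between the separate, relaxed molecules of the two sides. The next method carries a -70.7 kcal/mol reaction energy at ωB97M-V/def2-TZVP//B3LYP-D3(BJ)/def2-SVP in the gas phase, in electronic energy, between the separate, relaxed molecules of the two sides. The list closes with a -71.8 kcal/mol reaction energy at ωB97X-D/6-311+G(d,p)//B3LYP-D3(BJ)/def2-SVP in the gas phase, in electronic energy, between the separate, relaxed molecules of the two sides.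

Last, the shifts in the barrier, each taken against the geometry's own level and in the same order as before. For the first single point, from B3LYP-D3(BJ)/def2-SVP to M06-2X/6-31G(d)//B3LYP-D3(BJ)/def2-SVP the barrier, counted from the separated molecules, rises by 3.9 kcal/mol; both barriers are in electronic energy in the gas phase. With the other basis set, from B3LYP-D3(BJ)/def2-SVP to M06-2X/def2-TZVP//B3LYP-D3(BJ)/def2-SVP the barrier, counted from the separated molecules, rises by 8.6 kcal/mol; both barriers are in electronic energy in the gas phase. For the next method, from B3LYP-D3(BJ)/def2-SVP to ωB97M-V/def2-TZVP//B3LYP-D3(BJ)/def2-SVP the barrier, counted from the separated molecules, rises by 6.0 kcal/mol; both barriers are in electronic energy in the gas phase. And for the remaining single point, from B3LYP-D3(BJ)/def2-SVP to ωB97X-D/6-311+G(d,p)//B3LYP-D3(BJ)/def2-SVP the barrier, counted from the separated molecules, rises by 5.5 kcal/mol; both barriers are in electronic energy in the gas phase.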